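For the step `CN(C)C(=O)[C:5]1=[CH:8][C@@H:6](C)[C:9](=[O:7])[CH2:1]1>>CN(C)C(=O)[C:5](/[CH:8]=[CH:6]/C)=[CH2:1].[C-:9]#[O+:7]`, how far along its path does the saddle point lie, and where does that place this step among the steps of its class?

Two bonds have to break, C6-C9 and C1-C9, and both join a ring carbon to the carbonyl carbon C9. As drawn, from left to right, this step is a cheletropic loss of carbon monoxide from a cyclic ketone to a diene.

The reactant `C[C@@H:6]1[CH:8]=[C:5](C(=O)N(C)C)[CH2:1][C:9]1=[O:7]` is a five-membered ring with one ketone group and one ring double bond. Going round the ring, C9 carries the ketone oxygen O7 and is joined to C1. C1 is a methylene carbon and is joined to C5. C5 and C8 are the two ends of the ring double bond. C8 is joined to C6, and C6 is joined back to C9.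

The groups at these atoms are as follows. C5 bears the dimethylamide group, attached through its carbonyl carbon, and C8 bears one hydrogen. C6 bears a methyl group and one hydrogen, and it is the one stereocentre of the reactant. C1 bears two hydrogens. The two bonds that break therefore end at different carbons: C1-C9 at the methylene carbon next to the amide-bearing C5, and C6-C9 at the methyl-bearing carbon next to C8.

With C6-C9 and C1-C9 broken, the four carbons C1, C5, C8 and C6 remain as an open chain, and the bonding along that chain changes. C5-C1 rises to a double bond, C6-C8 rises to a double bond, and C8-C5 drops to a single bond. The product `[CH2:1]=[C:5](/[CH:8]=[CH:6]/C)C(=O)N(C)C` is the diene that results. C1 is its methylene end, C5 is an inner carbon that still carries the dimethylamide group, C8 is the other inner carbon, and C6 is the far end, which still carries the methyl group. C6 is a stereocentre no longer, and the new double bond at C6 is drawn with a defined geometry.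

C9 and O7 leave as a separate molecule, `[C-:9]#[O+:7]`. The C9-O7 bond is a double bond in the ketone and is drawn as a triple bond in the product, with a formal negative charge on C9 and a formal positive charge on O7. One molecule goes in and two come out, and no new bond joins atoms that were unbonded in the reactant.

How far a bond has come means the share that it has made of its change in Wiberg bond order between the path's two ends; energies are electronic, at B3LYP-D3(BJ)/def2-SVP, in the gas phase, counted from the minimum at the reactant end of the path. The step has a barrier of 50.0 kcal/mol and a reaction energy of +28.3 kcal/mol. At the saddle point C6-C9 measures 2.24 Å (bond order 0.33) and C1-C9 measures 2.03 Å (bond order 0.45). There the two breaking bonds have come 59% of their way on the mean; in its class, 333 steps computed alike, the median is 58% and eight of ten lie between 56% and 60%: this step lies at the upper edge of that span, within a point of its end. These steps split at their median reaction energy, +28.4 kcal/mol: the less uphill half has its saddle points at a median of 57%, the other half at 58%: within a point of each other: in this class the two halves do not part; this step is of the less uphill half. Its class beside two others computed alike, in the order of their median reaction energies; each gives that median and the median of how far the bonds have come at the saddle points: 123 steps of the kind a 1,3-dipolar cycloaddition of an azomethine ylide to an alkyne: -67.2 kcal/mol, 21%; 165 steps of the kind a hetero-Diels-Alder reaction of a heterodiene with an alkene: -29.0 kcal/mol, 35%; this step's own class, 333 steps: +28.4 kcal/mol, 58%. Eight of ten or more of the steps of this step's class keep within 2 points of its median; allow for as much on a next step of the class.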